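`O=[N+]([O-])/[CH:3]=[CH:1]/[CH:5]=[CH2:2].C[N:9]=[O:8]>>C[N:9]1[C@H:3]([N+](=O)[O-])[CH:1]=[CH:5][CH2:2][O:8]1`

`[CH2:3]=[CH:1][CH:5]=[CH2:2].C[N:9]=[O:8]>>C[N:9]1[CH2:3][CH:1]=[CH:5][CH2:2][O:8]1`

The two reactions drawn here belong to one class: read from left to right, each is a hetero-Diels-Alder reaction of a diene with a heterodienophile.

One change separates the two: C3 carries a nitro group in the nitro member and a hydrogen in the hydrogen member. Everything else in the drawings is the same. The diene is a chain of four carbons, C3, C1, C5, C2, with its double bonds at C3-C1 and C5-C2. That makes it nitrobutadiene in the nitro member and plain butadiene in the hydrogen member, where C3 and C2 are both methylene ends. In the nitro member C2 is still a methylene end. The partner in both is nitrosomethane, with a methyl group on N9 and a double bond from N9 to O8.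

Two bonds form, C3-N9 and C2-O8, and no bond breaks. In the same step C3-C1 drops to a single bond, C5-C2 drops to a single bond, N9-O8 drops to a single bond, and C1-C5 rises to a double bond.

Position of the change: the nitro group sits directly on C3, an atom that gains a bond. Each product is a six-membered ring running C3, C1, C5, C2, O8, N9, with the methyl group on N9. In the nitro member's product, C3 is a stereocentre bearing the nitro group; in the hydrogen member's product, C3 is a methylene.

One set of geometries, from B3LYP-D3(BJ)/def2-SVP, serves both levels; electronic energy and the gas phase hold for every barrier here; a gap is called only where it is larger than 1.0 kcal/mol; for either member a barrier is the height above the separated molecules.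

At B3LYP-D3(BJ)/def2-SVP one finds a barrier of 4.7 kcal/mol for the nitro member and of 4.5 kcal/mol for the hydrogen member; the gap, 0.2 kcal/mol, is too close to call.

At B3LYP-D3(BJ)/def2-TZVP the calculation gives 10.0 kcal/mol for the nitro member and 8.5 kcal/mol for the hydrogen member, a gap of 1.5 kcal/mol with the hydrogen member as the lower.

Set against B3LYP-D3(BJ)/def2-SVP, B3LYP-D3(BJ)/def2-TZVP moves the nitro member's barrier by +5.3 kcal/mol and the hydrogen member's by +4.0 kcal/mol; the gap, the hydrogen member's barrier less the nitro member's, goes from -0.2 kcal/mol to -1.5 kcal/mol: a move of 1.3 kcal/mol.

For the 509 pairs counted in this class, which 516 reactions make up, the same change of level moves a barrier by 3.8 kcal/mol in the median and a pair's gap by 0.3 kcal/mol, sizes without sign; eight of ten gaps move by 0.9 kcal/mol or less; 357 of the pairs have a gap that is called at B3LYP-D3(BJ)/def2-SVP: at B3LYP-D3(BJ)/def2-TZVP the order is kept in 334 of these, turned round in 1 and too close to call in 22; this pair is among those counted.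

Turning to a further pair of the class, the gap at B3LYP-D3(BJ)/def2-TZVP is estimated as the gap at B3LYP-D3(BJ)/def2-SVP, plus or minus 0.9 kcal/mol in eight cases of ten; against a gap's 0.3 kcal/mol, a barrier's own median move is 3.8 kcal/mol: twice as much or more; the 0.9 kcal/mol comes from the spread of the gaps' moves and holds nothing of the error of either level.

This pair's own move of the gap, 1.3 kcal/mol, lies beyond the 0.9 kcal/mol of eight in ten; the order of the two is too close to call at B3LYP-D3(BJ)/def2-SVP and called at B3LYP-D3(BJ)/def2-TZVP, with the hydrogen member the lower.

How often such an estimate holds was counted on some computed cases of the class; for further cases it may hold less often.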